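What do the drawn structures alone tell us? In `C[CH:2]=[O:6]` the carbonyl carbon C2 carries a methyl group and a hydrogen and is doubly bonded to O6. In `C/[CH:8]=[O+:1]\[O-:9]` the carbon C8 also carries a methyl group and a hydrogen; it is doubly bonded to O1, which is drawn with a positive formal charge, and O1 is singly bonded to O9, drawn with a negative one. The product `C[C@H:2]1[O:6][C@@H:8](C)[O:1][O:9]1` is a five-membered ring with three oxygen atoms and no formal charges. To reach it, C8-O6 forms and O9-C2 forms, while C8-O1 drops to a single bond and O6-C2 drops to a single bond.

How high should the climb be, judged from the drawings alone? The forecaster reasoned that the negative end of the charged partner and the carbonyl carbon of the aldehyde attract each other strongly. It reasoned that an encounter complex would lie below the free reactants, and that the saddle point would stand only marginally above them. The two methyl groups were expected to change this only slightly. For the reaction energy, the forecaster argued that a charge-separated species with a weak oxygen-oxygen link would be turned into an uncharged ring with two new single bonds, so a great release of energy was expected.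

Before any value can be quoted, its convention has to be known: barriers are counted from the separated molecules; unless something else is named they are given in electronic energy, in the gas phase, at ωB97M-V/def2-TZVP//B3LYP-D3(BJ)/def2-SVP. For this saddle point the calculation finds a barrier in electronic energy above the separated molecules at ωB97M-V/def2-TZVP//B3LYP-D3(BJ)/def2-SVP in the gas phase that comes to -5.8 kcal/mol. On the barrier, the blind forecast of 4.0 kcal/mol for the barrier in electronic energy above the separated molecules at ωB97M-V/def2-TZVP//B3LYP-D3(BJ)/def2-SVP in the gas phase was 9.8 kcal/mol too high. The energy of the whole step comes out as a -53.7 kcal/mol reaction energy in electronic energy between the separate, relaxed molecules of the two sides at ωB97M-V/def2-TZVP//B3LYP-D3(BJ)/def2-SVP in the gas phase. The blind forecast of -46.0 kcal/mol for the reaction energy in electronic energy between the separate, relaxed molecules of the two sides at ωB97M-V/def2-TZVP//B3LYP-D3(BJ)/def2-SVP in the gas phase was 7.7 kcal/mol too high.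

Does the value depend on the method applied to the same geometries? Side by side, the barrier in electronic energy above the separated molecules in the gas phase, always with the saddle point and the minima on both sides as optimised at B3LYP-D3(BJ)/def2-SVP, comes to -7.9 kcal/mol at B3LYP-D3(BJ)/def2-SVP, -3.9 kcal/mol at B3LYP-D3(BJ)/def2-TZVP, -5.1 kcal/mol at M06-2X/def2-TZVP, -6.3 kcal/mol at ωB97X-D/def2-SVP and -5.8 kcal/mol at ωB97M-V/def2-TZVP. For one of these methods the change is spelled out: set against B3LYP-D3(BJ)/def2-SVP, B3LYP-D3(BJ)/def2-TZVP//B3LYP-D3(BJ)/def2-SVP raises the barrier, counted from the separated molecules, by 4.0 kcal/mol, both in electronic energy in the gas phase.

From where else can the count begin, and how far apart do the two zeros lie? At the level of the geometry, counted from the complex of the two partners the barrier in electronic energy at B3LYP-D3(BJ)/def2-SVP in the gas phase is 10.7 kcal/mol higher than counted from the separated molecules. One caution: in a basis of this size each partner borrows the other's basis functions once the two are close, which lowers the complex and the transition state by a few kcal/mol against the separated molecules (basis-set superposition). And what remains of the climb from that second starting point? The computed answer is a barrier in electronic energy above the complex of the two partners at ωB97M-V/def2-TZVP//B3LYP-D3(BJ)/def2-SVP in the gas phase that comes to 3.2 kcal/mol.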